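Start with the bonds, and keep this step in front of you: `C[C:4](=[CH2:5])/[CH:9]=[CH:6]/COC/[CH:3]=[CH:1]/C>>C[C:4]1=[CH:9][C@H:6]2COC[C@H:3]2[C@H:1](C)[CH2:5]1`. What has to be made? C5-C1 forms and C6-C3 forms, two new bonds. What has to give way? C5-C4, C9-C6 and C1-C3 each drop to a single bond, and C4-C9 rises to a double bond. The step drawn here, read from left to right, is an intramolecular Diels-Alder reaction.

Now trace the reactant atom by atom. C5, C4, C9 and C6 make up the diene, and C4 carries a methyl group. C6 is tied through a methylene, an oxygen and a second methylene to C3. The double bond from C3 to C1 is the other reacting unit, and C1 carries a methyl group too.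

And the product? It has a six-membered carbon ring fused to a five-membered ring that contains the oxygen. At the saddle point, the ring fusion is cis.

What do you want to know next? How high is the barrier of this step, and what becomes of that figure when the level of theory changes? Let us fix the terms. What follows is electronic energy at ωB97M-V/def2-TZVP on geometries from B3LYP-D3(BJ)/def2-SVP in the gas phase, with each barrier counted from the reactant at its lowest located minimum, wherever nothing else is named.

So how high is it? This step has a barrier that comes to 28.5 kcal/mol above the reactant at its lowest located minimum, in electronic energy at ωB97M-V/def2-TZVP//B3LYP-D3(BJ)/def2-SVP in the gas phase.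

Now keep the structures exactly as they are and swap the level. What do you get? On the geometries optimised at B3LYP-D3(BJ)/def2-SVP, the saddle point's and those of the minima on both sides, the barrier in electronic energy above the reactant at its lowest located minimum in the gas phase comes to 24.3 kcal/mol at B3LYP-D3(BJ)/def2-SVP, 23.3 kcal/mol at B3LYP-D3(BJ)/6-31G(d), 26.5 kcal/mol at M06-2X/6-31G(d), 23.0 kcal/mol at PBE0-D3(BJ)/def2-TZVP and 28.5 kcal/mol at ωB97M-V/def2-TZVP.

How do these figures stand against the level that produced the geometries? Take two of them. Set against B3LYP-D3(BJ)/def2-SVP, M06-2X/6-31G(d)//B3LYP-D3(BJ)/def2-SVP raises the barrier, counted from the reactant at its lowest located minimum, by 2.2 kcal/mol; both barriers are in electronic energy in the gas phase. Set against B3LYP-D3(BJ)/def2-SVP, PBE0-D3(BJ)/def2-TZVP//B3LYP-D3(BJ)/def2-SVP lowers the barrier, counted from the reactant at its lowest located minimum, by 1.3 kcal/mol; both barriers are in electronic energy in the gas phase.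

Where does the step lead, once you are over the saddle point? The step has a -42.8 kcal/mol reaction energy between the minima at the two ends of the path, in electronic energy at ωB97M-V/def2-TZVP//B3LYP-D3(BJ)/def2-SVP in the gas phase. It also has a -39.3 kcal/mol reaction energy between the minima at the two ends of the path, in electronic energy at B3LYP-D3(BJ)/def2-SVP in the gas phase.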